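The bonds at stake can be read from the reaction as drawn, `COC(OC)[C:6]1([C:4](=[O:5])[N-:8][Br:9])CCC1>>COC(OC)[C:6]1([N:8]=[C:4]=[O:5])CCC1.[Br-:9]`. C6-N8 forms, and C6-C4 and N8-Br9 break. C4-N8 rises to a double bond. As drawn, from left to right, this step is a Hofmann rearrangement of an N-haloamide anion to an isocyanate and a halide ion. The reactant carries a four-membered carbon ring. The ring carbon C6 bears a dimethoxymethyl group and the carbonyl carbon C4, and the formal negative charge stands on N8, which also holds Br9.

Two questions are open. How high is the barrier of this step? And how far does that number move when the saddle point stays the same and only the kind of energy changes?

To fix the terms, unless something else is named, an energy here is an electronic energy at ωB97M-V/def2-TZVP on geometries from B3LYP-D3(BJ)/ma-def2-SVP (with p functions on hydrogen) in a conductor-like polarizable continuum model of water and a barrier is counted from the reactant at its lowest located minimum; the geometries were optimised in that medium too. The bare electronic energy is the place to start, and here the step faces a barrier of 20.7 kcal/mol at ωB97M-V/def2-TZVP//B3LYP-D3(BJ)/ma-def2-SVP (with p functions on hydrogen) in a conductor-like polarizable continuum model of water, in electronic energy, above the reactant at its lowest located minimum.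

Zero-point energy is the next term to bring in, and the calculation then places the step at a barrier of 19.4 kcal/mol at ωB97M-V/def2-TZVP//B3LYP-D3(BJ)/ma-def2-SVP (with p functions on hydrogen) in a conductor-like polarizable continuum model of water, in electronic energy with zero-point energy, above the reactant at its lowest located minimum. On the geometry side of the calculation, the barrier, counted from the reactant at its lowest located minimum, falls by 1.3 kcal/mol when electronic energy with zero-point energy takes the place of electronic energy at B3LYP-D3(BJ)/ma-def2-SVP (with p functions on hydrogen) in a conductor-like polarizable continuum model of water. Enthalpy comes next, and the step stands at a barrier of 19.6 kcal/mol at ωB97M-V/def2-TZVP//B3LYP-D3(BJ)/ma-def2-SVP (with p functions on hydrogen) in a conductor-like polarizable continuum model of water, in enthalpy, above the reactant at its lowest located minimum. The geometry side again has its own figure for this move: the barrier, counted from the reactant at its lowest located minimum, falls by 1.1 kcal/mol when enthalpy takes the place of electronic energy at B3LYP-D3(BJ)/ma-def2-SVP (with p functions on hydrogen) in a conductor-like polarizable continuum model of water.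

The free energy of activation is the difference in Gibbs free energy between the saddle point and the reactant, the quantity that enters the rate of a step. For this step, the computed value is a barrier of 19.1 kcal/mol at ωB97M-V/def2-TZVP//B3LYP-D3(BJ)/ma-def2-SVP (with p functions on hydrogen) in a conductor-like polarizable continuum model of water, in free energy (harmonic, 1 atm), above the reactant at its lowest located minimum. The low vibrational modes are the next choice to examine. Their treatment after Grimme yields a barrier of 19.1 kcal/mol at ωB97M-V/def2-TZVP//B3LYP-D3(BJ)/ma-def2-SVP (with p functions on hydrogen) in a conductor-like polarizable continuum model of water, in free energy (low modes after Grimme, 1 atm), above the reactant at its lowest located minimum.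

The standard state is the remaining choice. On the molar scale, the harmonic route ends at a barrier of 19.1 kcal/mol at ωB97M-V/def2-TZVP//B3LYP-D3(BJ)/ma-def2-SVP (with p functions on hydrogen) in a conductor-like polarizable continuum model of water, in free energy (harmonic, 1 M), above the reactant at its lowest located minimum. The route after Grimme ends at a barrier of 19.1 kcal/mol at ωB97M-V/def2-TZVP//B3LYP-D3(BJ)/ma-def2-SVP (with p functions on hydrogen) in a conductor-like polarizable continuum model of water, in free energy (low modes after Grimme, 1 M), above the reactant at its lowest located minimum.

Past the saddle point, the path leads to the isocyanate `COC(OC)C1(N=C=O)CCC1` and the halide ion `[Br-]`. The step shows a -43.9 kcal/mol reaction energy at ωB97M-V/def2-TZVP//B3LYP-D3(BJ)/ma-def2-SVP (with p functions on hydrogen) in a conductor-like polarizable continuum model of water, in electronic energy, between the minima at the two ends of the path. Its end points also carry a -46.6 kcal/mol reaction energy at B3LYP-D3(BJ)/ma-def2-SVP (with p functions on hydrogen) in a conductor-like polarizable continuum model of water, in electronic energy, between the minima at the two ends of the path.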